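`c1cc(c([NH:3]/[C:6](=N/C2CCCCC2)[N:2]2[CH2:7][CH2:1][O:4][CH2:8][CH2:5]2)cc1)Cl`

A chlorophenyl ring, a cyclohexyl ring and a morpholine ring make up this molecule, and all of them are joined through a single central carbon, C6. C6 binds the morpholine ring directly at its nitrogen N2, binds the amino nitrogen N3 that carries the chlorophenyl ring, and binds an imine nitrogen that carries the cyclohexyl ring.

`c1cc(c([NH:3]/[C:6](=N/C2CCCCC2)[N:2]2[CH2:7][CH2:1][O:4][CH2:8][CH2:5]2)cc1)Cl`

The chlorine sits on the aryl carbon next to the one bonded to N3. The moving part is the morpholine ring itself, read around as C7-C1-O4-C8-C5-N2, with O4 facing N2 across the ring. C5 and C7 flank N2, C1 and C8 flank O4, and C6 lies outside the ring as the substituent on N2. What happens here is a morpholine ring passing out of its chair. From the chair the ring passes to a twist-boat. The energies and coordinates come from OrbMol v2, a neural network potential.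

The forecaster started from the ring's resemblance to a saturated carbocycle, in which leaving the chair forces a ring torsion through near eclipsing. The forecaster judged that O4 changed little: its shorter bonds and softer torsions about C1-O4 and O4-C8 cheapened eclipsing at that end, yet the same bonds tightened the ring. At the other end, N2 gave its lone pair to the guanidine-like unit around C6 and was partly flattened, which the forecaster took to ease the distortion, as the transition region could place its flat segment at N2. That relief was held to be limited, for the crowded C6 centre pressed on the hydrogens of C5 and C7 and probably turned the central unit out of full conjugation with N2. The chlorophenyl and cyclohexyl groups were thought too remote from the moving atoms to count for much. The twist-boat was placed somewhat above the chair, as it kept partly eclipsed torsions, and the barrier was put about where a carbocycle's lies, trimmed only a little.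

The potential imitates ωB97M-V in def2-TZVPD. The whole molecule, with its chlorophenyl and cyclohexyl groups, entered the calculation. Gas-phase electronic energy is meant, counted from the starting minimum. The ring faces a climb of 9.7 kcal/mol to the saddle point. The barrier comes from one starting conformer. Counted from the start, the final form is 4.4 kcal/mol higher. The profile gives 5.3 kcal/mol for the reverse step.

The geometric readings concern N2, the ring atom bonded to C6. The total of the bond angles around N2 reads 360° at the saddle, against about 355° in the chair and about 360° in the twist-boat. The tilt about C6-N2, counted from flat, measures about 35° at the saddle.

The forecast can now be set against these energies, first for the saddle point and then for the twist-boat. On the barrier the forecaster gave 9.8 kcal/mol, which is 0.1 kcal/mol too high. The guess for the end minus the start, 5.4 kcal/mol, came out 1.0 kcal/mol too high. Other ways out of this chair, and the other chair, were not computed.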